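Take the step as drawn: `COC[C:5]#[N+:9][N-:2]/[C:6](OC)=[N:4]/C>>COC[c:5]1[n:4](C)[c:6](OC)[n:2][n:9]1`. What sits on the atoms that have to meet? C5 carries a methoxymethyl group and is joined by a triple bond to N9, which bears the formal plus charge. N9 is tied to N2, which bears the formal minus charge, and N2 is tied to C6. C6 carries a methoxy group and is double-bonded to N4, and N4 carries a methyl group. C5 and N4 stand at the two ends of one chain of five atoms, so a bond between them closes a ring of five. The one bond that forms is C5-N4. N2-C6 rises to a double bond, C6-N4 drops to a single bond, C5-N9 drops to a double bond, and the product carries neither formal charge.

As drawn, from left to right, this step is a ring closure of an N-imidoyl nitrile imine to a 4H-1,2,4-triazole.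

What has to be known before a barrier for this closure means anything? Its level, to begin with. The saddle point and the minima on both sides were optimised at B3LYP-D3(BJ)/def2-SVP, and every other level here is a single point on those geometries. Two questions stay open. How high is the barrier at the geometry's own level? And how far from that value do the other levels stand?

Unless something else is named, barriers are counted from the reactant at its lowest located minimum and given in electronic energy, in the gas phase, at B3LYP-D3(BJ)/def2-SVP. The geometry's own level comes first, and the calculation finds a 6.3 kcal/mol barrier in electronic energy above the reactant at its lowest located minimum at B3LYP-D3(BJ)/def2-SVP in the gas phase. A single point with another basis set comes next, with a 5.5 kcal/mol barrier in electronic energy above the reactant at its lowest located minimum at B3LYP-D3(BJ)/6-31G(d)//B3LYP-D3(BJ)/def2-SVP in the gas phase. The third level changes functional and basis set, and on the same geometries it gives a 5.6 kcal/mol barrier in electronic energy above the reactant at its lowest located minimum at ωB97X-D/def2-TZVP//B3LYP-D3(BJ)/def2-SVP in the gas phase.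

What of the far end of the path, the finished ring? The step as a whole comes out with a reaction energy that comes to -53.4 kcal/mol in electronic energy between the reactant and the product, each at its lowest located minimum at B3LYP-D3(BJ)/def2-SVP in the gas phase. The single point with the other basis set yields a reaction energy that comes to -55.0 kcal/mol in electronic energy between the reactant and the product, each at its lowest located minimum at B3LYP-D3(BJ)/6-31G(d)//B3LYP-D3(BJ)/def2-SVP in the gas phase. The third level yields a reaction energy that comes to -59.5 kcal/mol in electronic energy between the reactant and the product, each at its lowest located minimum at ωB97X-D/def2-TZVP//B3LYP-D3(BJ)/def2-SVP in the gas phase.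

A careful reader still wants each gap in the barrier stated against its reference, level by level, in the same order. How large is the gap for the other basis set? With B3LYP-D3(BJ)/def2-SVP as the reference, B3LYP-D3(BJ)/6-31G(d)//B3LYP-D3(BJ)/def2-SVP moves the barrier, counted from the reactant at its lowest located minimum, by no more than 0.8 kcal/mol, in electronic energy in the gas phase: the two values count as about the same. And for the third level? With B3LYP-D3(BJ)/def2-SVP as the reference, ωB97X-D/def2-TZVP//B3LYP-D3(BJ)/def2-SVP moves the barrier, counted from the reactant at its lowest located minimum, by no more than 0.7 kcal/mol, in electronic energy in the gas phase: the two values count as about the same.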